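I start with what is drawn. The diene is `CO/[CH:5]=[CH:1]\[CH:6]=[CH2:2]`. A methoxy group sits on C5, at one end of the four-carbon chain that runs C5, C1, C6, C2. The other molecule is `O=[N+]([O-])[CH:9]=[CH2:3]`. Its nitro group sits on C9, and C3 is a plain methylene end. The product is `CO[C@H:5]1[CH:1]=[CH:6][CH2:2][CH2:3][C@H:9]1[N+](=O)[O-]`, a six-membered ring with methoxy and nitro on neighbouring carbons.

I list the bonds. C2-C3 forms. C5-C9 forms. C6-C1 rises to a double bond. C2-C6 drops to a single bond, and C1-C5 drops to a single bond. C3-C9 drops to a single bond. At the saddle point the reacting atoms make a ring of six atoms, and the approach is exo.

Now a guess from the structures alone. The forecaster reasoned that the methoxy group is a strong donor at C5 and that the nitro group is a strong acceptor at C9. It reasoned that this pairing should pull the barrier below that of an unsubstituted diene and alkene. Against that, the forecaster thought that bringing the diene into its reactive shape, with the methoxy group on the inner side, would cost something. It also expected the exo approach to cost a little extra. For the reaction energy, the forecaster argued that trading two pi bonds for two sigma bonds should release a great deal of energy.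

I need a convention before any number: energies are given in electronic energy at ωB97M-V/def2-TZVP//B3LYP-D3(BJ)/def2-SVP in the gas phase, unless something else is named, and a barrier is counted from the separated molecules. For this saddle point I get a 15.1 kcal/mol barrier in electronic energy above the separated molecules at ωB97M-V/def2-TZVP//B3LYP-D3(BJ)/def2-SVP in the gas phase. On the height of the climb, the blind forecast of 16.0 kcal/mol for the barrier in electronic energy above the separated molecules at ωB97M-V/def2-TZVP//B3LYP-D3(BJ)/def2-SVP in the gas phase came out 0.9 kcal/mol too high, which counts as a hit. Across the whole step the calculation finds a reaction energy of -47.5 kcal/mol in electronic energy between the separate, relaxed molecules of the two sides at ωB97M-V/def2-TZVP//B3LYP-D3(BJ)/def2-SVP in the gas phase. The blind forecast of -36.0 kcal/mol for the reaction energy in electronic energy between the separate, relaxed molecules of the two sides at ωB97M-V/def2-TZVP//B3LYP-D3(BJ)/def2-SVP in the gas phase came out 11.5 kcal/mol too high.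

Next question: from where do I count? With the other starting point the same saddle point stands as a 20.4 kcal/mol barrier in electronic energy above the complex of the two partners at ωB97M-V/def2-TZVP//B3LYP-D3(BJ)/def2-SVP in the gas phase.

Then the level. I keep the geometries and change the method: with the saddle point and the minima on both sides kept as optimised at B3LYP-D3(BJ)/def2-SVP, the barrier in electronic energy above the separated molecules in the gas phase comes to 5.6 kcal/mol at B3LYP-D3(BJ)/def2-SVP, 5.0 kcal/mol at B3LYP-D3(BJ)/6-31G(d), 12.3 kcal/mol at ωB97X-D/6-311+G(d,p), 9.9 kcal/mol at ωB97X-D/def2-SVP and 15.1 kcal/mol at ωB97M-V/def2-TZVP.

The medium comes last. For acetonitrile, going from the gas phase to the SMD (solvation model based on density) continuum model of acetonitrile at B3LYP-D3(BJ)/def2-SVP, in electronic energy, moves the barrier, counted from the separated molecules, by 0.8 kcal/mol, which counts as about the same. For toluene, going from the gas phase to the SMD (solvation model based on density) continuum model of toluene at B3LYP-D3(BJ)/def2-SVP, in electronic energy, moves the barrier, counted from the separated molecules, by 0.4 kcal/mol, which counts as about the same.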